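`C[C:7](=[C:6]=[O:5])[C:8](N)(O)[CH3:2]`

Look first at what is drawn in front of you. C7 carries a methyl group and a double bond to C6, and C6 has a double bond to O5. Next to C7 sits C8, a saturated carbon with four groups on it: C7, the methyl carbon C2, an amino group and a hydroxy group. Here is the reaction: `C[C:7](=[C:6]=[O:5])[C:8](N)(O)[CH3:2]>>[O+:5]#[C-:6].C[C:7]([CH3:2])=[C:8](N)O`.

What has to happen, then? You can read it off the two sides: C2-C7 forms, C7-C6 breaks and C8-C2 breaks. C2 moves from C8 over to C7, C6 and O5 leave as carbon monoxide, C6-O5 rises to a triple bond, and C8-C7 rises to a double bond.

What might you guess from the structures alone? One would expect a decarbonylation joined to a methyl shift in a single event. The forecaster reasoned that stretching C7-C6 should leave C7 short of electrons. The methyl group on C8 would then slide over to fill that deficiency. The amino and hydroxy groups should support the positive character growing on C8, and that push was thought to couple the two events. The forecaster argued that expelling carbon monoxide from a ketene should be costly, but it reasoned that this help should keep the barrier below that of a bare ketene. The forecaster expected C7-C6 to change earlier than C2-C7. The path should show two distinguishable stages, with C7-C6 loosening in the earlier one and the methyl transfer in the later one. The transition state would sit centrally on that path.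

Now to the calculation. The level is B3LYP-D3(BJ)/def2-SVP in the gas phase and the energies are given in electronic energy, unless something else is named; a barrier is counted from the minimum at the reactant end of the path. Bond orders are Wiberg bond orders in the IAO basis and charges are IAO charges.

Where does the transition state lie? The transition state lies at 32% of the stretch of the path in which the bonds change. The blind forecast that the transition state would be central holds: the three forming and breaking bonds have made 45% of their change in bond order at the transition state, on average: by that measure (under 40% early, over 60% late) it is central; where it lies on the way, in per cent of the stretch, is another measure.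

How high is that saddle? The calculation gives an 88.6 kcal/mol barrier in electronic energy above the minimum at the reactant end of the path at ωB97M-V/def2-TZVP//B3LYP-D3(BJ)/def2-SVP in the gas phase. Beside it stands an 86.6 kcal/mol barrier in electronic energy above the minimum at the reactant end of the path at B3LYP-D3(BJ)/def2-SVP in the gas phase. The blind forecast of 40.0 kcal/mol for the barrier in electronic energy above the minimum at the reactant end of the path at B3LYP-D3(BJ)/def2-SVP in the gas phase came out 46.6 kcal/mol too low.

Now keep your eye on C2-C7, C7-C6 and C8-C2: at 49% of the stretch of the path in which the bonds change the electronic energy at B3LYP-D3(BJ)/def2-SVP in the gas phase is 74.0 kcal/mol above the minimum at the reactant end of the path, with C2-C7 at 1.67 Å (bond order 0.82), C7-C6 at 1.66 Å (0.76), C8-C2 at 2.07 Å (0.17). Stay with the same three bonds and go on: at 100% of that stretch the energy is 33.4 kcal/mol, with C2-C7 at 1.52 Å (bond order 1.01), C7-C6 at 2.24 Å (0.21), C8-C2 at 2.36 Å (0.02).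

At 100% of that stretch the path is not yet at its end: the energy there lies 33.0 kcal/mol above the minimum at the product end of the path. The step carries a 0.4 kcal/mol reaction energy in electronic energy between the minima at the two ends of the path at B3LYP-D3(BJ)/def2-SVP in the gas phase.

And do the bonds change together or one after the other? The blind forecast that the path would run in two stages does not hold: along the path the bonds change in one stage. As for the sequence, the forecast that C7-C6 would change before C2-C7 along the path has the numbers leaning against it: the bond orders at the two points above put C2-C7 ahead, though the lead is not wide enough on every measure for a firm call. With the geometries unchanged, a better level, ωB97M-V/def2-TZVP, gives this step a reaction energy of -3.0 kcal/mol. In electronic energy the path therefore ends below its start, not above.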